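In `C/[N:3]=[C:7](\C1CC1)[N-:1][N+:8]#[C:6]c1cccc([N+](=O)[O-])c1>>C[n:3]1[c:7](C2CC2)[n:1][n:8][c:6]1-c1cccc([N+](=O)[O-])c1` one bond has to be made, C6-N3, and none is marked to break. C6 carries the nitrophenyl ring and N3 carries the methyl group, so the two ends of the open chain meet. On the left C6-N8 is drawn as a triple bond and C7-N3 as a double bond; on the right both stand in the new ring. The product holds a five-membered ring with three nitrogen atoms.

As drawn, from left to right, this step is a ring closure of an N-imidoyl nitrile imine to a 4H-1,2,4-triazole.

Two questions stay open. How high is the saddle point on the way to C6-N3? And how many correct numbers can that one saddle point carry?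

Unless something else is named, an energy here is an electronic energy at ωB97M-V/def2-TZVP on geometries from B3LYP-D3(BJ)/def2-SVP in the gas phase and a barrier is counted from the reactant at its lowest located minimum. On that footing, the calculation places the closure at a barrier that comes to 3.3 kcal/mol above the reactant at its lowest located minimum, in electronic energy at ωB97M-V/def2-TZVP//B3LYP-D3(BJ)/def2-SVP in the gas phase.

What becomes of this number when the bare electronic energy gives way to other kinds of energy? Zero-point energy is the vibrational energy that a molecule keeps even in its lowest vibrational state. Once that term comes in, the closure has a barrier that comes to 3.0 kcal/mol above the reactant at its lowest located minimum, in electronic energy with zero-point energy at ωB97M-V/def2-TZVP//B3LYP-D3(BJ)/def2-SVP in the gas phase. On the geometry's own level, the barrier, counted from the reactant at its lowest located minimum, moves by 0.3 kcal/mol when electronic energy with zero-point energy takes the place of electronic energy at B3LYP-D3(BJ)/def2-SVP in the gas phase: the two values count as about the same.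

Enthalpy is the next kind, and with it the step has a barrier that comes to 2.4 kcal/mol above the reactant at its lowest located minimum, in enthalpy at ωB97M-V/def2-TZVP//B3LYP-D3(BJ)/def2-SVP in the gas phase. Free energy follows, where the calculation arrives at a barrier that comes to 4.1 kcal/mol above the reactant at its lowest located minimum, in free energy (harmonic, 1 atm) at ωB97M-V/def2-TZVP//B3LYP-D3(BJ)/def2-SVP in the gas phase. A separate treatment of the low modes gives a barrier that comes to 3.7 kcal/mol above the reactant at its lowest located minimum, in free energy (low modes after Grimme, 1 atm) at ωB97M-V/def2-TZVP//B3LYP-D3(BJ)/def2-SVP in the gas phase.

What does the standard state do? The harmonic treatment gives a barrier that comes to 4.1 kcal/mol above the reactant at its lowest located minimum, in free energy (harmonic, 1 M) at ωB97M-V/def2-TZVP//B3LYP-D3(BJ)/def2-SVP in the gas phase. The treatment of the low modes gives a barrier that comes to 3.7 kcal/mol above the reactant at its lowest located minimum, in free energy (low modes after Grimme, 1 M) at ωB97M-V/def2-TZVP//B3LYP-D3(BJ)/def2-SVP in the gas phase.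

What do other levels make of the same geometries? Level after level on the same structures (the saddle point and the minima on both sides, from B3LYP-D3(BJ)/def2-SVP), the barrier in electronic energy above the reactant at its lowest located minimum in the gas phase reads 3.8 kcal/mol at B3LYP-D3(BJ)/def2-SVP, 4.6 kcal/mol at B3LYP/6-31G(d), 5.4 kcal/mol at M06-2X/def2-TZVP, 3.9 kcal/mol at ωB97X-D/6-311+G(d,p) and 3.3 kcal/mol at ωB97M-V/def2-TZVP.

Each of these can also be set against the level that supplied the geometries. Taking them one at a time, with B3LYP-D3(BJ)/def2-SVP as the reference, B3LYP/6-31G(d)//B3LYP-D3(BJ)/def2-SVP moves the barrier, counted from the reactant at its lowest located minimum, by no more than 0.8 kcal/mol, in electronic energy in the gas phase: the two values count as about the same. Next, with B3LYP-D3(BJ)/def2-SVP as the reference, M06-2X/def2-TZVP//B3LYP-D3(BJ)/def2-SVP gives a barrier, counted from the reactant at its lowest located minimum, that is 1.6 kcal/mol higher, in electronic energy in the gas phase. Then, with B3LYP-D3(BJ)/def2-SVP as the reference, ωB97X-D/6-311+G(d,p)//B3LYP-D3(BJ)/def2-SVP moves the barrier, counted from the reactant at its lowest located minimum, by no more than 0.1 kcal/mol, in electronic energy in the gas phase: the two values count as about the same.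

And what does a continuum around the molecule do to the barrier? Going from the gas phase to a conductor-like polarizable continuum model of toluene at B3LYP-D3(BJ)/def2-SVP, in electronic energy, moves the barrier, counted from the reactant at its lowest located minimum, by 0.3 kcal/mol: the two values count as about the same. A second model gives a further answer: going from the gas phase to the SMD (solvation model based on density) continuum model of toluene at B3LYP-D3(BJ)/def2-SVP, in electronic energy, moves the barrier, counted from the reactant at its lowest located minimum, by 0.7 kcal/mol: the two values count as about the same. Turning to the other solvent, going from the gas phase to a conductor-like polarizable continuum model of acetonitrile at B3LYP-D3(BJ)/def2-SVP, in electronic energy, moves the barrier, counted from the reactant at its lowest located minimum, by 0.5 kcal/mol: the two values count as about the same. Its second model completes the set: going from the gas phase to the SMD (solvation model based on density) continuum model of acetonitrile at B3LYP-D3(BJ)/def2-SVP, in electronic energy, moves the barrier, counted from the reactant at its lowest located minimum, by 0.8 kcal/mol: the two values count as about the same.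

Where does the step lead?

The closure has a reaction energy of -57.0 kcal/mol between the minima at the two ends of the path, in electronic energy at B3LYP-D3(BJ)/def2-SVP in the gas phase. It also has a reaction energy of -65.3 kcal/mol between the minima at the two ends of the path, in electronic energy at ωB97M-V/def2-TZVP//B3LYP-D3(BJ)/def2-SVP in the gas phase.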